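For the step `[CH2:7]=[S+:2][O-:9].N#C[C:4]#[C:8]C#N>>N#C[C:4]1=[C:8](C#N)[O:9][S:2][CH2:7]1`, how far along its path does the saddle point lie, and where does that place it among the steps of its own class?

At the saddle point the reacting atoms form a ring of five atoms: C7, S2, O9, C8 and C4. As drawn, from left to right, this step is a 1,3-dipolar cycloaddition of a sulfine (a thiocarbonyl oxide) to an alkyne.

The sulfine `[CH2:7]=[S+:2][O-:9]` brings three of these atoms. C7 is a methylene end, carrying two hydrogens, and a double bond joins it to S2. S2 carries the positive formal charge and has no substituent beyond its two neighbours, C7 and O9. O9 is a terminal oxygen and carries the negative formal charge. The two ends of this molecule thus differ as drawn: a carbon with two hydrogens on one side, a bare oxygen on the other.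

The alkyne `N#C[C:4]#[C:8]C#N` brings the other two atoms, C4 and C8, joined by a triple bond. Each of them bears one cyano group, and that group is the sole substituent on each. As drawn the alkyne is symmetric, and the labels alone tell its two carbons apart.

Two bonds form in this step. C7-C4 is a new bond between the methylene end and one alkyne carbon. O9-C8 is a new bond between the terminal oxygen and the other alkyne carbon. C7-S2 drops to a single bond, and C4-C8 drops to a double bond. S2-O9 is drawn as a single bond on both sides of the arrow. The drawn product carries no formal charges.

The product `N#C[C:4]1=[C:8](C#N)[O:9][S:2][CH2:7]1` is a ring of five atoms as drawn. Going round it, the sequence is C7, C4, C8, O9, S2 and back to C7. C7 is now a ring methylene between S2 and C4. The ring double bond joins C4 and C8, and each of these two carbons still bears its cyano group. C4 is also attached to the methylene carbon, and C8 to the oxygen.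

Energies are electronic, at B3LYP-D3(BJ)/def2-SVP in the gas phase, counted from the complex of the two partners; how far a bond has come means the share made of its change in Wiberg bond order between the path's two ends. 16.2 kcal/mol is the barrier, -55.7 kcal/mol the reaction energy. The saddle point in numbers: C7-C4 2.24 Å (bond order 0.33) and O9-C8 2.10 Å (bond order 0.31). At the saddle point the two forming bonds have come 30% of their way on the mean; its class, 405 steps computed alike, has a median of 30%, with eight of ten from 28% to 31%: this step lies at that median. These steps split at their median reaction energy, -57.5 kcal/mol: the more downhill half has its saddle points at a median of 29%, the other half at 30%: within a point of each other: in this class the two halves do not part; this step is of the less downhill half. Beside two other classes computed alike, from the most downhill on, each with its median reaction energy and the median of how far the bonds have come at its saddle points: this step's class, 405 steps: -57.5 kcal/mol, 30%; a Wolff rearrangement, 90 steps: -23.2 kcal/mol, 40%; a 1,3-shift of a silyl group from nitrogen to oxygen, 46 steps: +9.2 kcal/mol, 51%. Within 2 points of the median of this step's class: there lie eight of ten or more of its steps, and so much a next step of the class has to allow for. Oxidised sulfur needs a larger basis than def2-SVP. With the geometries unchanged, a better level, ωB97M-V/def2-TZVP, gives this step a barrier of 22.6 kcal/mol and a reaction energy of -50.0 kcal/mol. At ωB97M-V/def2-TZVP the median reaction energy for this step's class would be about -50 kcal/mol in place of -57.5 kcal/mol. At ωB97M-V/def2-TZVP the median reaction energy for the Wolff rearrangement would be about -33 kcal/mol in place of -23.2 kcal/mol.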